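The step `CC[S:3]([CH2:2][CH3:9])=[N:8]S(=O)(=O)c1ccco1>>[CH2:9]=[CH2:2].CC[S:3][NH:8]S(=O)(=O)c1ccco1` makes the bond H9-N8 and breaks the bonds H9-C9 and C2-S3. As drawn, from left to right, this step is a syn elimination of a sulfilimine over five centres, the nitrogen taking the beta hydrogen, giving an alkene and a sulfenamide. The left side is one molecule, the sulfilimine `CC[S:3]([CH2:2][CH3:9])=[N:8]S(=O)(=O)c1ccco1`. Its sulfur, S3, carries two ethyl groups and is drawn with a double bond to N8. One of these ethyl groups is the reacting one: C2 is its methylene carbon, bonded to S3, and C9 is its methyl carbon, which bears H9 and two further hydrogens. N8 carries a sulfonyl group, whose sulfur bears two oxygens. That sulfur is attached to a furan ring, a ring of five atoms with one oxygen, through the ring carbon next to the oxygen. The right side is two molecules. One is ethene, `[CH2:9]=[CH2:2]`, built from C9 and C2, each a methylene end; C9-C2 rises to a double bond. The other is the sulfenamide `CC[S:3][NH:8]S(=O)(=O)c1ccco1`. H9 passes from C9 to N8, which bears the former H9 and the sulfonyl group, and the sulfur-nitrogen bond is drawn single. By reaction energy is meant the difference between the separate, relaxed molecules of the two sides; all energies are electronic energies in the gas phase; both levels are run on one set of geometries, from B3LYP-D3(BJ)/def2-SVP. At B3LYP/def2-SVP this step's reaction energy is -4.9 kcal/mol; at B3LYP-D3(BJ)/def2-SVP it is 2.1 kcal/mol, a shift of +7.0 kcal/mol; the reaction energy's sign turns between the two levels. For this class (95 counted steps), the shift has its median at +6.2 kcal/mol; +5.5 kcal/mol to +9.0 kcal/mol holds eight of ten; this step is among those counted and lies inside that span. On a further step of the class, add 6.2 kcal/mol to the value at B3LYP/def2-SVP, and the result estimates that step's reaction energy at B3LYP-D3(BJ)/def2-SVP, allowing 2.8 kcal/mol, that span's farthest reach from its median; such a margin covers the move from one level to the other and says nothing of the error left at the second. This step by the rule: -4.9 kcal/mol plus 6.2 kcal/mol comes to 1.3 kcal/mol, against 2.1 kcal/mol at B3LYP-D3(BJ)/def2-SVP, a gap of 0.8 kcal/mol, inside the margin; taken over unchanged, the value at B3LYP/def2-SVP would lie 7.0 kcal/mol from the one at B3LYP-D3(BJ)/def2-SVP.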